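Student: In the addition of an enamine's amino group to nitrosomethane, which bond moves at what point of the path, and how high is the climb?

Tutor: Let us begin with what the drawings show. One partner is `C[N:2]=[O:8]`. Its nitrogen N2 carries a methyl group and is drawn with a double bond to the oxygen O8. The other partner is `C/C=C(/C)[NH2:5]`. Its nitrogen N5 bears two hydrogens, one of them H5, and it sits on a carbon that also carries a methyl group and is doubly bonded to the neighbouring carbon. The product is `C/C=C(/C)[NH:5][N:2](C)[OH:8]`. Comparing the two sides tells you what has to happen. N2-N5 forms and O8-H5 forms, while N5-H5 breaks. In the drawing the nitrogen-oxygen double bond of the nitroso group has become a single bond. The four reacting atoms N2, N5, H5 and O8 form a ring of four atoms at the transition state.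

Now, what would somebody say who had only these drawings? The forecaster reasoned that the lone pair on N5 should be a good nucleophile and that N2 should be the electrophilic end of the nitroso group. It reasoned that the attack would build negative charge on O8, and that only then would O8 be basic enough to take H5. The forecaster therefore expected the nitrogen-nitrogen bond to change ahead of the hydrogen shift, and it expected a single transition state with two recognisable stages along the path. It also thought that the new nitrogen-nitrogen bond would be weak and the gain small, so that the transition state should be late. For the height, the forecaster argued that such additions should go readily, although the hydrogen transfer across a tight ring would cost something.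

Before we walk along the path, two conventions. For the energies, the level is B3LYP-D3(BJ)/def2-SVP in the gas phase and the energies are given in electronic energy, unless something else is named; a barrier is counted from the complex of the two partners. For the bonds, the charges are IAO charges and the bond orders are of Wiberg's kind, in the IAO basis.

Look at the nitrogen-nitrogen distance while the hydrogen still sits on N5: 26% into the stretch of the path in which the bonds change, the electronic energy at B3LYP-D3(BJ)/def2-SVP in the gas phase stands at 20.8 kcal/mol above the complex of the two partners; N2-N5 is 1.94 Å long (bond order 0.31), O8-H5 is 2.06 Å long (0.02), N5-H5 is 1.02 Å long (0.88).

The next thing to ask is where the top lies. In the calculation, the transition state comes at 65% of the stretch of the path in which the bonds change. The top of the path corresponds to a 43.3 kcal/mol barrier in electronic energy above the complex of the two partners at B3LYP-D3(BJ)/def2-SVP in the gas phase. A second energy evaluation on the same geometries yields a 42.5 kcal/mol barrier in electronic energy above the complex of the two partners at ωB97M-V/def2-TZVP//B3LYP-D3(BJ)/def2-SVP in the gas phase. On the height, then: the blind forecast of 22.0 kcal/mol for the barrier in electronic energy above the complex of the two partners at B3LYP-D3(BJ)/def2-SVP in the gas phase lies 21.3 kcal/mol under the calculated value.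

Beyond the top, keep your eye on H5 and on its two neighbours N5 and O8: 76% into the stretch of the path in which the bonds change, the electronic energy at B3LYP-D3(BJ)/def2-SVP in the gas phase stands at 27.2 kcal/mol above the complex of the two partners; N2-N5 is 1.55 Å long (bond order 0.93), O8-H5 is 1.12 Å long (0.63), N5-H5 is 1.45 Å long (0.25).

How do the bonds share out the path? For the new nitrogen-nitrogen bond, N2-N5 reaches half of its change at 45% of the stretch of the path in which the bonds change. For the hydrogen's arrival on oxygen, O8-H5 reaches half of its change at 70% of that stretch. The departure of H5 from nitrogen goes like this: N5-H5 reaches half of its change at 69% of that stretch.

Turning to the sequence, the blind forecast that N2-N5 would change before O8-H5 along the path holds: along the path O8-H5 lags behind N2-N5. The forecast that the path would run in two stages does not hold: along the path the bonds change in one stage. As to the place of the top among the bond changes, the forecast that the transition state would be late does not hold: judged by how far the bond changes have come, the transition state is central.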